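`C[Si](C)(C)O[C@@H:5]1[CH:8]=[CH:2][C:9]1=O>>C[Si](C)(C)O/[CH:5]=[CH:8]\[CH:2]=[C:9]=O`

`O=[C:9]1[CH:2]=[CH:8][C@H:5]1Oc1ccccc1>>O=[C:9]=[CH:2]/[CH:8]=[CH:5]\Oc1ccccc1`

The two reactions shown share their class: either one, taken from left to right as drawn, is an electrocyclic ring opening of a cyclobutenone to a vinylketene.

Both reactions work on the same four carbons: C5, C8, C2 and C9. On the left-hand side of the trimethylsiloxy member and of the phenoxy member stands a four-membered carbon ring. C9 carries the ketone oxygen, C2 and C8 are joined by the ring double bond, and C5 closes the ring, bonded to both C8 and C9 and carrying one hydrogen and an oxygen. On the right-hand side the four-membered ring is gone, and an open chain runs from C5 through C8 and C2 to C9, which ends in the ketene unit with its oxygen. The bench chemist's bookkeeping is the same for both. C9-C5 breaks. C8-C5 rises to a double bond. C9-C2 rises to a double bond. C2-C8 drops to a single bond. The one thing changed is the group on C5. In the trimethylsiloxy member the oxygen on C5 is bonded to a silicon carrying three methyl groups; in the phenoxy member that oxygen is bonded to a phenyl ring. On both sides the group sits directly on C5, an atom whose bonds change: on the left at one end of the bond that breaks, on the right at the end of the chain.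

The four numbers rest on the structures optimised in the gas phase; reaction energies are ranked with their signs, the more negative being the lower, and not ranked at 1.0 kcal/mol or less apart; neither the kind of energy nor the level changes: each number is an electronic reaction energy at B3LYP-D3(BJ)/def2-SVP; for both members the reaction energy is taken between the reactant and the product, each at its lowest located minimum, right-hand side less left-hand side.

In the gas phase the reaction energy of the trimethylsiloxy member is -10.7 kcal/mol and that of the phenoxy member -10.1 kcal/mol; the two differ by 0.6 kcal/mol: too close to call.

The reaction energies in a conductor-like polarizable continuum model of acetonitrile are -9.6 kcal/mol (the trimethylsiloxy member) and -8.4 kcal/mol (the phenoxy member), so that the trimethylsiloxy member lies 1.2 kcal/mol lower.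

Subtracting the trimethylsiloxy member's reaction energy from the phenoxy member's gives the energy of a formal exchange: the phenoxy member's reaction forwards, the trimethylsiloxy member's backwards.

The trimethylsiloxy member's reaction energy shifts by +1.1 kcal/mol between the gas phase and the conductor-like model of acetonitrile; the phenoxy member's shifts by +1.7 kcal/mol; with its sign, the difference is +0.6 kcal/mol before and +1.2 kcal/mol after the change, 0.6 kcal/mol apart.

Within the class (275 counted pairs from 256 reactions), this change of medium shifts a reaction energy by 1.8 kcal/mol and the difference within a pair by 0.5 kcal/mol, median sizes; in eight pairs out of ten the difference changes by at most 1.0 kcal/mol; for the 198 pairs that can be ranked in the gas phase, the ranking in the conductor-like model of acetonitrile is the same in 184, reversed in none and too close to call in 14; this pair was itself counted.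

In the case of one more pair from this class, the difference in the gas phase serves as the estimate in the conductor-like model of acetonitrile, to within 1.0 kcal/mol eight times out of ten; in 184 of the 198 ranked pairs the lower member stays the same; one reaction energy alone shifts by 1.8 kcal/mol in the median, at least double the 0.5 kcal/mol of a difference; the counts compare one setting with the other and give no verdict on the continuum model.

For this pair the rule is off by 0.6 kcal/mol, a miss within the 1.0 kcal/mol that covers eight pairs in ten; and a ranking is possible in the conductor-like model of acetonitrile (the trimethylsiloxy member lower) but not in the gas phase.

How often such an estimate holds was counted on some computed cases of the class; for further cases it may hold less often.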